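`C=C/[CH:6]=[CH:3]\[CH:5]=[CH:2]/[CH2:9]C1CCC1>>C=C[CH2:6]/[CH:3]=[CH:5]\[CH:2]=[CH:9]\C1CCC1` and `C=C/[CH:6]=[CH:3]\[CH:5]=[CH:2]/[CH2:9]C1OCCO1>>C=C[CH2:6]/[CH:3]=[CH:5]\[CH:2]=[CH:9]\C1OCCO1`.

As drawn, from left to right, either reaction is a [1,5]-sigmatropic hydrogen shift.

The single change between the two structures is the group on C9: the cyclobutyl member carries a cyclobutyl group there, and the 1,3-dioxolan-2-yl member carries a 1,3-dioxolan-2-yl group. The cyclobutyl group is a four-membered ring of carbon atoms. The 1,3-dioxolan-2-yl group is a five-membered ring with two oxygen atoms, attached through the ring carbon that stands between those oxygens. Apart from that group, each reactant is an open chain of seven carbon atoms with three double bonds. From its vinyl end the chain runs through C6, C3, C5 and C2 to the methylene carbon C9, and C3-C6 and C2-C5 are the two inner double bonds. In both reactions H9 passes from C9 to C6: H9-C9 breaks and H9-C6 forms. In the same step C3-C6 and C2-C5 each drop to a single bond, while C5-C3 and C9-C2 each rise to a double bond. The changed group therefore sits directly on a reacting atom, the carbon that gives up H9. Each product has the vinyl group on the methylene carbon C6 and a conjugated pair of double bonds, C5-C3 and C9-C2, with the group on C9 at the end of that pair.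

The numbers compared are barriers at B3LYP-D3(BJ)/def2-SVP in the gas phase; the geometries come from B3LYP-D3(BJ)/def2-SVP for both kinds of energy, the harmonic frequencies from the same level; a gap is called only where it is larger than 1.0 kcal/mol; either member's barrier starts from the reactant at its lowest located minimum; the free energies are for 298.15 K, each molecule taken as an ideal gas at 1 atm. In electronic energy one finds a barrier of 39.7 kcal/mol for the cyclobutyl member and of 41.4 kcal/mol for the 1,3-dioxolan-2-yl member; the cyclobutyl member's is the lower by 1.7 kcal/mol. For the cyclobutyl member the barrier in free energy is 37.6 kcal/mol, for the 1,3-dioxolan-2-yl member it is 38.6 kcal/mol: the two lie 1.0 kcal/mol apart, too close to call. The change from electronic energy to free energy moves the cyclobutyl member's barrier by -2.1 kcal/mol and the 1,3-dioxolan-2-yl member's by -2.8 kcal/mol; the gap, the 1,3-dioxolan-2-yl member's barrier less the cyclobutyl member's, goes from +1.7 kcal/mol to +1.0 kcal/mol: a move of 0.7 kcal/mol. Among 243 counted pairs that 139 reactions of the class form, a gap moves by 0.3 kcal/mol in the median where a barrier moves by 1.7 kcal/mol (sizes alone), and by 0.7 kcal/mol or less in eight pairs of ten; the order that is called in electronic energy, in 113 pairs, stands in free energy in 102, is turned round in none and is too close to call in 11; this pair is among those counted. If a further pair of this class is in question, the gap in free energy is usually found within 0.7 kcal/mol of the gap in electronic energy; a barrier by itself moves by 1.7 kcal/mol in the median, at least twice as far as a gap (0.3 kcal/mol); none of these numbers says how accurate the harmonic treatment is. Here the gap moves by 0.7 kcal/mol, which is within the allowance of 0.7 kcal/mol; the order of the two is called in electronic energy and too close to call in free energy.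

How often such an estimate holds was counted on some computed cases of the class; for further cases it may hold less often.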